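Before any energy, what does the drawing itself settle? The step is drawn as `O=[C:2]1[CH2:6][CH:9]=[C:8]1Oc1ccccc1>>O=[C:2]=[C:8](Oc1ccccc1)[CH:9]=[CH2:6]`. On the left stands a four-membered ring. C2 carries the carbonyl oxygen, C6 is a methylene group, C9 carries one hydrogen, and C8, the ring neighbour of C2, carries the phenoxy group. The phenoxy group therefore stands directly on the alkene carbon next to the carbonyl carbon, and the methylene group stands on the other side of the carbonyl carbon.

As drawn, from left to right, this step is an electrocyclic ring opening of a cyclobutenone to a vinylketene.

One bond breaks: C2-C6, the ring bond between the carbonyl carbon and the methylene group. In the drawn product, C2-C8 rises to a double bond, C9-C6 rises to a double bond, and C8-C9 drops to a single bond. The phenoxy group stays on C8.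

A barrier for this step is a barrier at some level, and a careful reader has to ask which. The saddle point and the minima on both sides were optimised at B3LYP-D3(BJ)/def2-SVP; each other level here is a single point on those geometries. That leaves three questions open. How high is the barrier at each of those levels? What reaction energy does each give? By how much does each barrier differ from the one at the level of the geometry?

Unless something else is named, barriers are counted from the reactant at its lowest located minimum and given in electronic energy, in the gas phase, at B3LYP-D3(BJ)/def2-SVP. The starting figure for the step is a 29.4 kcal/mol barrier in electronic energy above the reactant at its lowest located minimum at B3LYP-D3(BJ)/def2-SVP in the gas phase. What does M06-2X/6-31G(d) give for this saddle point? Its single point yields a 34.0 kcal/mol barrier in electronic energy above the reactant at its lowest located minimum at M06-2X/6-31G(d)//B3LYP-D3(BJ)/def2-SVP in the gas phase. And what of M06-2X/def2-TZVP, where the basis set is changed? Here the step carries a 32.4 kcal/mol barrier in electronic energy above the reactant at its lowest located minimum at M06-2X/def2-TZVP//B3LYP-D3(BJ)/def2-SVP in the gas phase. The remaining level to ask is ωB97M-V/def2-TZVP, with a functional of its own. Its single point brings a 32.6 kcal/mol barrier in electronic energy above the reactant at its lowest located minimum at ωB97M-V/def2-TZVP//B3LYP-D3(BJ)/def2-SVP in the gas phase.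

A barrier leaves the end of the path untold, and the product needs figures of its own. What separates it from the reactant at each level? The level of the geometry has a 5.2 kcal/mol reaction energy in electronic energy between the reactant and the product, each at its lowest located minimum at B3LYP-D3(BJ)/def2-SVP in the gas phase. Next comes an 8.8 kcal/mol reaction energy in electronic energy between the reactant and the product, each at its lowest located minimum at M06-2X/6-31G(d)//B3LYP-D3(BJ)/def2-SVP in the gas phase. The following single point brings a 5.6 kcal/mol reaction energy in electronic energy between the reactant and the product, each at its lowest located minimum at M06-2X/def2-TZVP//B3LYP-D3(BJ)/def2-SVP in the gas phase. The third single point brings a 7.3 kcal/mol reaction energy in electronic energy between the reactant and the product, each at its lowest located minimum at ωB97M-V/def2-TZVP//B3LYP-D3(BJ)/def2-SVP in the gas phase.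

One question remains, and it has to be put level by level: how large is each shift of the barrier, taken against the level of the geometry? Going from B3LYP-D3(BJ)/def2-SVP to M06-2X/6-31G(d)//B3LYP-D3(BJ)/def2-SVP, in electronic energy in the gas phase, raises the barrier, counted from the reactant at its lowest located minimum, by 4.6 kcal/mol. Next in the same order, going from B3LYP-D3(BJ)/def2-SVP to M06-2X/def2-TZVP//B3LYP-D3(BJ)/def2-SVP, in electronic energy in the gas phase, raises the barrier, counted from the reactant at its lowest located minimum, by 3.0 kcal/mol. For the third single point, going from B3LYP-D3(BJ)/def2-SVP to ωB97M-V/def2-TZVP//B3LYP-D3(BJ)/def2-SVP, in electronic energy in the gas phase, raises the barrier, counted from the reactant at its lowest located minimum, by 3.2 kcal/mol.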